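Of the two bonds that have to break, how far has each gone when this anion reaches its saddle point?

I start from the drawing: `c1cc2[c:1]([C:7](=[O:8])[O-:10])[n:4][o:2][c:9]2cc1C1CC1>>[O:8]=[C:7]=[O:10].c1cc([C:1]#[N:4])[c:9]([O-:2])cc1C1CC1`.

As drawn, from left to right, this step is a Kemp decarboxylation, in which a 1,2-benzisoxazole-3-carboxylate loses carbon dioxide as the N-O bond breaks, drawn as one step.

Now I read the atoms. C1 carries the carboxylate carbon C7. C1 also sits in a five-membered ring with N4, O2, C9 and one unlabelled fusion carbon. That ring is fused to a benzene ring. The cyclopropyl group stands on the benzene ring, with one ring carbon between it and C9. I see no change at that group in the drawing.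

Two bonds break: C7-C1 and N4-O2. No bond forms as drawn. I also track what the drawing shows at the remaining atoms. C1-N4 rises to a triple bond. O10-C7 rises to a double bond. The formal negative charge stands on O10 in the reactant and on O2 in the product, a phenoxide carrying a cyano group.

My questions are set. Do the two breaks run through one stage? Which bond is further along at the saddle point? How much charge has reached O2 by then? How high is the climb, and where does the step end?

I begin with lengths. The reactant has a C7-C1 distance of 1.53 Å at the reactant end of the path and an N4-O2 distance of 1.41 Å. The optimised saddle point has 1.81 Å for C7-C1 and 2.14 Å for N4-O2 at the transition state.

Now bond orders. Bond orders are Wiberg bond orders in the IAO basis and charges are IAO charges, at B3LYP-D3(BJ)/ma-def2-SVP (with p functions on hydrogen). The bond order of N4-O2 at the transition state, 0.35, is smaller than that of C7-C1, 0.50. As for progress, N4-O2 has covered 68% of the way to its product bond order at the transition state, and C7-C1 has covered 46% of the way to its product bond order. The two breaking bonds have made 57% of their change in bond order on average. Along the path C7-C1 lags behind N4-O2.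

I turn to the ring's other nitrogen bond. The saddle point has C1-N4 with a bond order of 2.14 at the transition state.

Where does all this place the saddle point? The saddle point is central. Along the path the bonds change in one stage, with a synchronicity of 0.81 at the transition state.

Now O2. The calculation has O2 with a charge of -0.21 e at the reactant end of the path and O2 with a charge of -0.53 e at the transition state.

I am ready for the energy. The level is ωB97M-V/def2-TZVP//B3LYP-D3(BJ)/ma-def2-SVP (with p functions on hydrogen) in a conductor-like polarizable continuum model of acetonitrile, the energies are given in free energy (low modes after Grimme, 1 M) and a barrier is counted from the minimum at the reactant end of the path, unless something else is named; the geometries were optimised in that medium too. The climb comes to a barrier of 25.1 kcal/mol above the minimum at the reactant end of the path, in free energy (low modes after Grimme, 1 M) at ωB97M-V/def2-TZVP//B3LYP-D3(BJ)/ma-def2-SVP (with p functions on hydrogen) in a conductor-like polarizable continuum model of acetonitrile.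

How does the barrier respond to the medium? The barrier, counted from the minimum at the reactant end of the path, rises by 12.6 kcal/mol on the way from the gas phase into a conductor-like polarizable continuum model of acetonitrile, at B3LYP-D3(BJ)/ma-def2-SVP (with p functions on hydrogen), both on the geometries optimised in a conductor-like polarizable continuum model of acetonitrile, in electronic energy.

And the end of the step? I place it at a reaction energy of -29.5 kcal/mol between the minima at the two ends of the path, in free energy (low modes after Grimme, 1 M) at ωB97M-V/def2-TZVP//B3LYP-D3(BJ)/ma-def2-SVP (with p functions on hydrogen) in a conductor-like polarizable continuum model of acetonitrile.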